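`CC(C)(C)[S@@:4](=[O:8])[S:5][CH2:7]c1ccc(Cl)cc1`

The bonds to be made and broken are H7-O8, which forms, and H7-C7 and S5-S4, which break, in the reaction `CC(C)(C)[S@@:4](=[O:8])[S:5][CH2:7]c1ccc(Cl)cc1>>CC(C)(C)[S:4][OH:8].Clc1ccc([CH:7]=[S:5])cc1`. The step drawn here, read from left to right, is a syn elimination of a thiosulfinate over five centres, giving a thiocarbonyl compound and a sulfenic acid. The reactant is a single neutral molecule with two sulfur atoms bonded to each other, S4 and S5. S4 carries the oxygen O8 through a drawn double bond, and it also carries a carbon with three methyl groups on it; its configuration is specified in the drawing. S5 is bonded to S4 and to C7. C7 is a methylene carbon: it bears H7 and one further hydrogen, and its remaining bond goes to a benzene ring with a chlorine para to that bond. H7 passes from C7 to O8. S5 leaves S4, and C7-S5 rises to a double bond. S4-O8 drops to a single bond. The reacting atoms H7, C7, S5, S4 and O8 form a ring of five atoms at the saddle point. One product holds S4, O8 and H7: S4 is bonded to the carbon with the three methyl groups and to O8, and O8 is a hydroxyl oxygen bearing the former H7. The other product holds C7 and S5: C7 carries one hydrogen, the chlorinated ring and the double bond to S5. Barriers are heights above the reactant at its lowest located minimum; all barriers rest on electronic energies from B3LYP-D3(BJ)/def2-SVP; the structures are the gas-phase ones throughout, and a solvent model is laid on them in single-point calculations. This step's barrier is 14.7 kcal/mol in the gas phase and 15.4 kcal/mol in a conductor-like polarizable continuum model of acetonitrile, and the shift is +0.7 kcal/mol. In the class as counted, 96 steps, the same change of medium shifts the barrier by +0.9 kcal/mol in the median, and by +0.1 kcal/mol to +1.5 kcal/mol in eight of ten; this step, itself counted, lies within that span. Turning to a further step of this class, the estimate of the barrier in the conductor-like model of acetonitrile is the value in the gas phase plus 0.9 kcal/mol, the margin being 0.8 kcal/mol (so far does the span reach from its median); that margin is on the change of medium alone; with 0.8 kcal/mol of margin on 0.9 kcal/mol, eight cases of ten share the sign of the shift, while its size runs from +0.1 kcal/mol to +1.5 kcal/mol: which way is settled, how far is not. This step's barrier by the rule is 14.7 kcal/mol plus 0.9 kcal/mol, which is 15.6 kcal/mol; in the conductor-like model of acetonitrile the calculation finds 15.4 kcal/mol, a distance of 0.2 kcal/mol, inside the margin; without the 0.9 kcal/mol of the rule the gap is 0.7 kcal/mol. Oxidised sulfur needs a larger basis than def2-SVP. On the same geometries the more reliable ωB97M-V/def2-TZVP gives this step a gas-phase barrier of 24.5 kcal/mol.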